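Read the drawing first. In `C/[CH:6]=[CH:4]/[CH:1]=[CH:5]/Cl.FC[CH:7]=[O:9]>>C[C@@H:6]1[CH:4]=[CH:1][C@H:5](Cl)[O:9][C@@H:7]1CF` the chlorine sits on C5 and a methyl group on C6, the two ends of the diene. The aldehyde carbon C7 carries a carbon bearing fluorine. The other member is `C/[CH:6]=[CH:4]/[CH:1]=[CH:5]/Cl.CCOC(=O)C[CH:7]=[O:9]>>CCOC(=O)C[C@@H:7]1[C@H:6](C)[CH:4]=[CH:1][C@H:5](Cl)[O:9]1`: the diene is the same, and the carbon bonded to C7 bears an ethoxycarbonyl group where the first member has fluorine. That carbon is no reacting atom itself, and the one change sits on it, right next to C7. Two bonds form, C6-C7 and C5-O9, and a six-membered ring closes. C4-C1 rises to a double bond, and C6-C4, C1-C5 and C7-O9 each drop to a single bond.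

What should a group next to C7 do? The forecaster reasoned that the aldehyde would be the electron-poor partner and that the barrier should drop as the carbonyl carbon became more electrophilic. It expected fluorine on the neighbouring carbon to pull inductively at C7 and O9 at close range, making the carbonyl a better acceptor for C6. The ester group was expected to pull more weakly at C7, through a carbonyl one atom further out. The forecaster concluded that the direct pull of fluorine should dominate, giving the fluoro member the lower barrier. The forecaster thought both groups would withdraw and both would stand one carbon from the reacting centre, and it reasoned that this should keep the gap between the barriers in check.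

Unless something else is named, an energy here is an electronic energy at ωB97M-V/def2-TZVP on geometries from B3LYP-D3(BJ)/def2-SVP in the gas phase and a barrier is counted from the separated molecules. The blind forecast that the fluoro member would have the lower barrier holds: the barrier in electronic energy above the separated molecules at ωB97M-V/def2-TZVP//B3LYP-D3(BJ)/def2-SVP in the gas phase for the fluoro member, 22.3 kcal/mol, is lower than that for the ethoxycarbonyl member, 25.0 kcal/mol. Between the two members, the barrier in electronic energy above the separated molecules at ωB97M-V/def2-TZVP//B3LYP-D3(BJ)/def2-SVP in the gas phase of the ethoxycarbonyl member lies 2.7 kcal/mol above that of the fluoro member. The blind forecast of 1.5 kcal/mol for the gap by which the fluoro member would lie below the other, both barriers taken in electronic energy above the separated molecules at ωB97M-V/def2-TZVP//B3LYP-D3(BJ)/def2-SVP in the gas phase, came out 1.2 kcal/mol too small, which counts as a hit.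

Now the transition states. The changed group stands next to C7. The bond to ask about next is C6-C7, then C5-O9. By bond order is meant the Wiberg bond order in the IAO basis, at B3LYP-D3(BJ)/def2-SVP. How far has each bond come in each member? At the transition state of the fluoro member, C6-C7 is further along than C5-O9. Turning to the other member, at the transition state of the ethoxycarbonyl member, C5-O9 is less advanced than C6-C7. Setting the two side by side, the two members are about the same in the C6-C7 distance, the C5-O9 distance, the mean share of their change in bond order that the two forming bonds have made and the synchronicity, all at the transition state.

Then the far end of the step, the two products. Here the reaction energy in electronic energy between the separate, relaxed molecules of the two sides at ωB97M-V/def2-TZVP//B3LYP-D3(BJ)/def2-SVP in the gas phase for the fluoro member, -30.1 kcal/mol, and that for the ethoxycarbonyl member, -30.4 kcal/mol, are about the same.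

For a second reading of the pair, the barrier in electronic energy above the separated molecules at B3LYP-D3(BJ)/def2-SVP in the gas phase for the fluoro member, 16.6 kcal/mol, is lower than that for the ethoxycarbonyl member, 19.7 kcal/mol.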